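Let us start with the one thing we change. On the board we have `O=C1CC[N+:6](=[CH2:3])[N-:4]1.C[CH:7]=[CH2:1]>>C[C@@H:7]1[CH2:3][N:6]2CCC(=O)[N:4]2[CH2:1]1`, and the methyl group on C7 becomes a methoxycarbonyl group, which turns the alkene partner `C=CC` into `C=CC(=O)OC`. The dipole `C=[N+]1CCC(=O)[N-]1` stays exactly as drawn.

Let us read the drawing with the labels in view. The dipole carries a formal positive charge on N6 and a formal negative charge on N4, and C3 is the methylene end on N6. The alkene offers C7, which bears the group, and C1, its methylene end. Two bonds form, C3-C7 and N4-C1. The product `C[C@@H]1CN2CCC(=O)N2C1` has two five-membered rings that share an edge.

So where does the change sit? It stands directly on C7, an atom that gains a bond. C1, the atom that gains the other bond, is its neighbour. Two questions are open on the board. What does the group do to the barrier? And what differs at the transition state, at the bond on C7 and at the bond on its neighbour?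

For every energy we write up here, the level is ωB97M-V/def2-TZVP//B3LYP-D3(BJ)/def2-SVP in the gas phase, the energies are given in electronic energy and a barrier is counted from the separated molecules, unless something else is named. The members are compared by their endo transition states, and the exo ones are left out. In the calculation, going from the methyl member to the methoxycarbonyl member lowers the barrier in electronic energy above the separated molecules at ωB97M-V/def2-TZVP//B3LYP-D3(BJ)/def2-SVP in the gas phase by 9.5 kcal/mol, from 12.6 kcal/mol to 3.1 kcal/mol. There is a second pair of barrier figures to write beside these: the barrier in electronic energy above the separated molecules at B3LYP-D3(BJ)/def2-SVP in the gas phase for the methoxycarbonyl member, -1.6 kcal/mol, is lower than that for the methyl member, 7.9 kcal/mol.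

Now we draw the two transition states side by side and take the bonds one at a time. We begin at the carbon that carries the group. How long is C3-C7 in each structure? In the optimised geometries, C3-C7 at the transition state of the methoxycarbonyl member, 2.26 Å, is longer than that bond at the transition state of the methyl member, 2.15 Å. Then we move to the neighbouring carbon and ask the same of its bond to N4. Here the computed structures have it that N4-C1 at the transition state of the methyl member, 2.25 Å, is longer than that bond at the transition state of the methoxycarbonyl member, 2.03 Å.

How far have the bonds come overall, and how evenly do they change? For that we need bond orders, and the bond orders are of Wiberg's kind, in the IAO basis, at B3LYP-D3(BJ)/def2-SVP. On that measure, the two members are about the same in the mean share of their change in bond order that the two forming bonds have made and the synchronicity, all at the transition state. As for the place of each saddle point on its path, the transition state is early in both members.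

One column is still empty, the far end of each path, with `C[C@@H]1CN2CCC(=O)N2C1` for one member and `COC(=O)[C@@H]1CN2CCC(=O)N2C1` for the other. At that end of the path, the calculation has it that the reaction energy in electronic energy between the separate, relaxed molecules of the two sides at ωB97M-V/def2-TZVP//B3LYP-D3(BJ)/def2-SVP in the gas phase for the methyl member, -44.5 kcal/mol, and that for the methoxycarbonyl member, -44.6 kcal/mol, are about the same.

Does the C3-C7 distance at the transition state go along with the barrier here?

In this pair the lower barrier in electronic energy above the separated molecules at ωB97M-V/def2-TZVP//B3LYP-D3(BJ)/def2-SVP in the gas phase goes with the longer C3-C7 distance at the transition state.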